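Look first at what sits on the reacting atoms in `COC(=O)C[N-:2]/[N+:8](C)=[N:3]/C.Cl[C:6]#[CH:1]>>COC(=O)C[N:2]1[N:8](C)[N:3](C)[CH:1]=[C:6]1Cl`. N2 carries the formal negative charge and a methylene group that leads on to the methyl ester. N3 carries a methyl group, and the central N8, with the formal positive charge, carries another. On the small partner, C6 carries the chlorine and C1 carries the hydrogen. Two bonds must form, N3-C1 and N2-C6, so a ring of five atoms closes.

As drawn, from left to right, this step is a 1,3-dipolar cycloaddition of an azimine to an alkyne.

The forecaster pictured an electron-rich dipole with a high-lying filled orbital centred on N2. It thought the chlorine would lower the empty orbital of the alkyne somewhat. The forecaster expected this good orbital match to ease the barrier. It reasoned that the stabilized dipole would still leave a real climb. For the end of the step, the forecaster reasoned that two new single bonds would replace one pi bond and the delocalization of the dipole. That exchange should make the reaction energy strongly negative. The forecaster mistook the lost charge separation of the dipole for a cost that should pay back only part of it, though losing charge separation is normally stabilizing.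

Before any energy can be quoted, the terms need fixing: the level is ωB97M-V/def2-TZVP//B3LYP-D3(BJ)/def2-SVP in the gas phase and the energies are given in electronic energy, unless something else is named; a barrier is counted from the separated molecules. The calculation finds a 26.1 kcal/mol barrier in electronic energy above the separated molecules at ωB97M-V/def2-TZVP//B3LYP-D3(BJ)/def2-SVP in the gas phase. The blind forecast of 14.0 kcal/mol for the barrier in electronic energy above the separated molecules at ωB97M-V/def2-TZVP//B3LYP-D3(BJ)/def2-SVP in the gas phase lies 12.1 kcal/mol under the calculated value.

A chemist mixing two reagents may ask where the count ought to start, and the complex of the partners offers a second zero. From there the saddle point stands at a 17.9 kcal/mol barrier in electronic energy above the complex of the two partners at ωB97M-V/def2-TZVP//B3LYP-D3(BJ)/def2-SVP in the gas phase.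

The distance between the two zeros can also be read on the method used for the geometries. Counted from the complex of the two partners the barrier in electronic energy at B3LYP-D3(BJ)/def2-SVP in the gas phase is 4.2 kcal/mol lower than counted from the separated molecules. Keep basis-set superposition in mind: with a double-zeta basis, partners that sit close use each other's basis functions, so the complex and the saddle point both come out a few kcal/mol too low relative to the separated molecules.

Now leave the structures alone and change only the method. With the geometries fixed, the barrier in electronic energy above the separated molecules in the gas phase, always with the saddle point and the minima on both sides as optimised at B3LYP-D3(BJ)/def2-SVP, comes to 19.8 kcal/mol at B3LYP-D3(BJ)/def2-SVP, 24.3 kcal/mol at B3LYP-D3(BJ)/def2-TZVP, 23.6 kcal/mol at M06-2X/6-311+G(d,p) and 26.1 kcal/mol at ωB97M-V/def2-TZVP. In electronic energy in the gas phase, the change from B3LYP-D3(BJ)/def2-SVP to B3LYP-D3(BJ)/def2-TZVP//B3LYP-D3(BJ)/def2-SVP raises the barrier, counted from the separated molecules, by 4.5 kcal/mol. Likewise, in electronic energy in the gas phase, the change from B3LYP-D3(BJ)/def2-SVP to M06-2X/6-311+G(d,p)//B3LYP-D3(BJ)/def2-SVP raises the barrier, counted from the separated molecules, by 3.8 kcal/mol.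

The step ends at the closed ring, `COC(=O)CN1C(Cl)=CN(C)N1C`. The path delivers a -60.2 kcal/mol reaction energy in electronic energy between the minima at the two ends of the path at ωB97M-V/def2-TZVP//B3LYP-D3(BJ)/def2-SVP in the gas phase. The geometry method gives a -57.2 kcal/mol reaction energy in electronic energy between the minima at the two ends of the path at B3LYP-D3(BJ)/def2-SVP in the gas phase. The separated species show a -57.8 kcal/mol reaction energy in electronic energy between the separate, relaxed molecules of the two sides at ωB97M-V/def2-TZVP//B3LYP-D3(BJ)/def2-SVP in the gas phase. The blind forecast of -60.0 kcal/mol for the reaction energy in electronic energy between the separate, relaxed molecules of the two sides at ωB97M-V/def2-TZVP//B3LYP-D3(BJ)/def2-SVP in the gas phase lies 2.2 kcal/mol under the calculated value.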